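`COC[N:2]=[N+:5]=[N-:6].O=[N+]([O-])[C:8]1=[CH:1]CCC1>>COC[N:2]1[N:5]=[N:6][C@@:8]2([N+](=O)[O-])CCC[C@@H:1]12`

`C=CC[N:2]=[N+:5]=[N-:6].O=[N+]([O-])[C:8]1=[CH:1]CCC1>>C=CC[N:2]1[N:5]=[N:6][C@@:8]2([N+](=O)[O-])CCC[C@@H:1]12`

The pair shown is made of two reactions of a single class: from left to right as drawn, a 1,3-dipolar cycloaddition of an azide to an alkene each time.

Both the methoxymethyl member and the allyl member have the same partner on the left-hand side: a cyclopentene ring whose double bond joins C1, which bears a hydrogen, to C8, which bears the nitro group. Beside it stands an azide, a chain of three nitrogen atoms, with N2 as the substituted end, N5 in the middle with a formal plus charge, and N6 as the unsubstituted end with a formal minus charge. The right-hand side of each reaction is a single fused bicyclic molecule, in which a new five-membered ring of N2, N5, N6, C8 and C1 shares the C1-C8 edge with the carbocycle. Two bonds are new there: N2-C1 and N6-C8. No bond is lost outright in the drawing; C1-C8 drops to a single bond, and N2-N5 drops to a single bond. The one group that is changed stands on N2: methoxymethyl in the methoxymethyl member, allyl in the allyl member. On both sides it sits directly on N2, an atom whose bonds change, and is bonded to it through a methylene carbon; its ether oxygen in the one case and its carbon-carbon double bond in the other lie further off.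

Both reaction energies are defined alike: the difference between the separate, relaxed molecules of the two sides, with the left-hand side subtracted; at neither level is a structure relaxed again: reactants and products stand as optimised at B3LYP-D3(BJ)/def2-SVP; lower means more negative or less positive, and a lower member is named only where the two differ by more than 1.0 kcal/mol; the reaction energies compared are electronic ones, for the gas phase. For the reaction energy at M06-2X/def2-TZVP the calculation returns -31.9 kcal/mol for the methoxymethyl member and -30.9 kcal/mol for the allyl member: a difference of 1.0 kcal/mol, too close to call. The methoxymethyl member's reaction energy at ωB97M-V/def2-TZVP amounts to -36.1 kcal/mol, the allyl member's to -34.9 kcal/mol; the methoxymethyl member's reaction energy is the lower of the two, by 1.2 kcal/mol. The allyl member's reaction energy less the methoxymethyl member's equals the energy of an exchange on paper, in which the allyl member's reaction runs forwards and the methoxymethyl member's backwards. The shifts from M06-2X/def2-TZVP to ωB97M-V/def2-TZVP are -4.2 kcal/mol (the methoxymethyl member) and -4.0 kcal/mol (the allyl member); with its sign, the difference is +1.0 kcal/mol before and +1.2 kcal/mol after the change, 0.2 kcal/mol apart. In this class, where 490 pairs of 505 reactions are counted, by size, reaction energies shift by 3.4 kcal/mol in the median and differences change by 0.2 kcal/mol; eight in ten differences change by no more than 0.4 kcal/mol; of 333 pairs with a lower member at M06-2X/def2-TZVP, that member is still the lower at ωB97M-V/def2-TZVP in 317, the other one in none, and the call is too close in 16; this pair was itself counted. On a further pair from this class, take the difference as it stands at M06-2X/def2-TZVP and use that value at ωB97M-V/def2-TZVP: eight pairs out of ten stay within 0.4 kcal/mol; the lower member stays the lower in 317 of 333 pairs that can be ranked; the 0.2 kcal/mol of a difference compares with 3.4 kcal/mol for a reaction energy on its own: at least double; the 0.4 kcal/mol reflects how the differences scatter, not how accurate either level is. The rule, applied to this pair, misses by 0.2 kcal/mol, within the 0.4 kcal/mol allowed; at M06-2X/def2-TZVP no lower member can be named, while at ωB97M-V/def2-TZVP the methoxymethyl member lies lower.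

How often such an estimate holds was counted on some computed cases of the class; for further cases it may hold less often.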